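I start from the step itself, `[Cu:5]<-1(<-[CH2:3]=[CH:1]1CCN1c2c(cc(S(N3[C@H](COC)CCC3)(=O)=O)cc2)C(=O)C1=O)([B:4]1OCCO1)<-[P:2](C)(C)C>>[Cu:5](<-[P:2](C)(C)C)[C@@H:1](CCN1c2ccc(cc2C(=O)C1=O)S(=O)(=O)N1CCC[C@H]1COC)[CH2:3][B:4]1OCCO1`. By the drawing, C3-B4 forms, and Cu5-B4 and Cu5-C3 break. The step is the shift of a boryl group from copper to the end carbon of a bound alkene. I read the metal next. An arrow in the drawing shows a ligand atom that lends electrons to the metal, and neighbouring carbons with arrows are held side-on as one unit. At the start Cu5 carries trimethylphosphine and a boryl group. I see the alkene C1-C3 held side-on by Cu5. Boron sits in a ring with its oxygen neighbours. A chain runs from C1 to a fused lactam ring, and a sulfonamide stands far out on its benzene ring. OrbMol v2 (a neural network potential) yielded energies and geometries. The complex was taken as a singlet throughout. OrbMol v2 aims to copy ωB97M-V/def2-TZVPD, and a small network trained at that level on similar steps corrected energies and geometries alike.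

The forecaster had the structures, the kind of step and a remark on the starting form, and no number. It reasoned that the oxygen neighbours left boron with a partly empty p orbital open to the alkene, so boron would attack the unhindered terminal carbon C3 while copper slid onto C1 through a four-centred, planar saddle point. It saw little electronic activation in a simple alkyl alkene, with the sulfonamide unit too far away to polarise it, and it judged that a secondary copper-carbon bond cost a little extra. Against that it set the small boryl group, the compact phosphine and a reasonably electrophilic copper, and it noted that counting from the bound alkene complex lifted the barrier somewhat, which pointed to a moderate climb. It judged the step clearly downhill, as a weak copper-boron bond and a pi bond gave way to a strong carbon-boron sigma bond and a copper-alkyl bond, with copper relaxing towards a linear two-coordinate shape. It placed the saddle point early to middling, with the copper-boron bond stretched and boron still bridging copper and C3.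

Now I turn to the calculation. Barriers count from the first minimum, in gas-phase electronic energy. I find a climb of 10.7 kcal/mol to the saddle point. The barrier rests on a single initial conformer. For the barrier the forecast came to 12.0 kcal/mol, 1.3 kcal/mol too high. I move on to the overall energy. Counted from the start, the final form is 26.4 kcal/mol lower. I also read off an activation barrier of 37.1 kcal/mol for the way back. For end minus start the guess came to -22.0 kcal/mol, 4.4 kcal/mol too high. The direction of addition was set by the drawing and not found by the calculation, and the direction with Cu5 on C3 is not told here. I walk through the bonds now. Cu5-B4 is 2.04 Å in the starting form and 2.03 Å at the top of the barrier. For Cu5-B4 in the transition state the guess stood at 2.22 Å, 0.19 Å too long. At the top of the barrier Cu5-C3 reads 1.97 Å; it is 2.05 Å in the starting form and 2.84 Å in the final form. At the top of the barrier C1-C3 reads 1.47 Å; it is 1.38 Å in the starting form and 1.55 Å in the final form. At the top of the barrier Cu5-C1 stands at 2.01 Å; it is 2.10 Å in the starting form and 1.97 Å in the final form. Cu5-P2 is 2.25 Å in the starting form, 2.18 Å at the top of the barrier and 2.21 Å in the final form. C3-B4 is 1.56 Å in the final form. The saddle-point length of C3-B4 is left out, as the method fixes it less well.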